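The forecaster thought first of an ethyl group shifting across a ring. The structures show this much directly. In `C[C:8]1=[N:7][O:3][C:4](O)([CH2:5]C)C1` the methylene carbon C5 of the ethyl group is attached to C4, the ring carbon that also carries the hydroxyl group and the ring oxygen O3. In `C[C@@:8]1([CH2:5]C)C[C-:4](O)[O+:3]=[N:7]1` that same carbon is attached to C8, which in the reactant is doubly bonded to N7 and bears a methyl group. The bond C4-C5 breaks and the bond C5-C8 forms, while the five-membered ring stays intact. As drawn, the product carries a formal negative charge on C4 and a formal positive charge on O3, and C8 has become a quaternary stereocentre. A ring methylene lies between C4 and C8, so the reacting atoms make up a ring of four atoms at the saddle point.

The forecaster reasoned that nothing at C8 would pull the ethyl group across, since it pictured only an imine carbon there and no empty orbital. It reasoned that the electron pair of the broken bond would stay on C4, and that the resulting carbanion would be poorly stabilised. The neutral reactant was therefore expected to lie well below the charge-separated product. From that the forecaster inferred a transition state that would resemble the product. The migrating carbon was expected to bridge its two partners, with the old bond stretched a long way and the new bond substantially made. The barrier was expected to carry the cost of creating the charges, with almost no compensating bonding at the saddle point.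

The geometry comes before the energies. The calculation gives C4-C5 at 1.53 Å at the reactant end of the path, and for the new bond C5-C8 at 1.55 Å at the product end of the path. Between these limits the saddle point shows 2.11 Å for C5-C8 and 2.43 Å for C4-C5 at the transition state. It is characterised by a single imaginary frequency of 491i cm-1, and of the stretching of the two forming and breaking bonds in the imaginary mode, C5-C8 makes up 69%. As for the course of the path, along the path the bonds change in one stage.

Lengths alone leave open how the bonding is distributed, and for that a convention is needed: charges are IAO charges and bond orders are Wiberg bond orders in the IAO basis. The calculation finds a bond order of 0.47 for C5-C8 at the transition state and a bond order of 0.26 for C4-C5. In terms of progress, C5-C8 has covered 49% of the way to its product bond order, and C4-C5 has covered 74% of the way to its product bond order. The ring bonds adjoining the two termini respond as well, with a bond order of 1.24 for C4-O3 and a bond order of 1.40 for C8-N7. The charge on the migrating carbon goes from a charge of -0.25 e on C5 at the reactant end of the path to a charge of -0.35 e on C5 at the transition state. For the carbon it leaves, the calculation gives a charge of 0.39 e on C4 at the reactant end of the path and a charge of 0.43 e on C4 at the transition state.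

The energies need their convention too: the level is B3LYP-D3(BJ)/def2-SVP in the gas phase and the energies are given in electronic energy, unless something else is named; a barrier is counted from the minimum at the reactant end of the path. The two ends of the path are separated by a reaction energy of 50.8 kcal/mol in electronic energy between the minima at the two ends of the path at B3LYP-D3(BJ)/def2-SVP in the gas phase. The height of the saddle point was evaluated with three functionals: on this one geometry the barrier in electronic energy above the minimum at the reactant end of the path in the gas phase comes to 84.4 kcal/mol at M06-2X/def2-TZVP, 83.7 kcal/mol at ωB97M-V/def2-TZVP and 78.9 kcal/mol at B3LYP-D3(BJ)/def2-SVP.

What remains is the comparison, item by item. On the position of the saddle point along the path: the blind forecast that the transition state would be late holds: the transition state is late. On the forming bond: the blind forecast of 2.02 Å for C5-C8 at the transition state came out 0.09 Å too short, which counts as a hit. On the breaking bond: the forecast of 2.30 Å for C4-C5 came out 0.13 Å too short, which counts as a hit. On the barrier: the blind forecast of 62.0 kcal/mol for the barrier in electronic energy above the minimum at the reactant end of the path at B3LYP-D3(BJ)/def2-SVP in the gas phase came out 16.9 kcal/mol too low.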